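The bonds to be made and broken are named by the atom labels of this reaction: `C1CCC([NH2+:6][BH3-:1])C1.C[CH:2]=[O:9]>>C1CCC([NH:6][BH2:1])C1.C[CH2:2][OH:9]`. As drawn, from left to right, this step is a transfer of two hydrogens from an amine borane to a carbonyl group. Two molecules stand on the left. One is cyclopentylamine borane, with a single bond from nitrogen N6 to boron B1, the formal positive charge on N6 and the formal negative charge on B1. N6 bears two hydrogens, one of them H6, and B1 bears three, one of them H1. The other molecule is acetaldehyde, with its carbonyl group drawn as the double bond C2-O9 and a methyl group on C2. Two molecules stand on the right as well. One is the aminoborane, in which N6 and B1 carry no formal charge and the cyclopentyl ring stands on N6. The other is ethanol, with C2 as its oxygen-bearing carbon and O9 as its hydroxyl oxygen. Two bonds are new on the product side, H1-C2 and H6-O9. Two bonds of the reactant side are gone, B1-H1 and H6-N6. H1 is thus bonded to boron on the left and to carbon on the right, and H6 to nitrogen on the left and to oxygen on the right. C2-O9 drops to a single bond. The class is one in which two molecules become two others; both reaction energies are taken between the separate, relaxed molecules of the two sides, the reactant side's energy being taken off the product side's; geometries, harmonic frequencies and energies are all computed at B3LYP-D3(BJ)/def2-SVP in the gas phase. The electronic reaction energy of this step, -20.3 kcal/mol, becomes -18.5 kcal/mol with zero-point energy: the correction amounts to +1.8 kcal/mol. Zero-point energy is what vibrations hold even at absolute zero: the correction is the product side's zero-point energy less the reactant side's. Over 2,071 computed steps of every class in which two molecules become two others (up to 23 non-hydrogen atoms), the correction has a median of +1.2 kcal/mol, and four in five lie between -0.2 kcal/mol and +1.8 kcal/mol; so a step of no known class is estimated by its electronic reaction energy plus 1.2 kcal/mol, with 1.4 kcal/mol as the margin. A step run backwards has the opposite correction, though, so that estimate holds only for steps like those counted. In this one class 296 steps are counted: median correction +1.7 kcal/mol, four fifths of them between +1.1 kcal/mol and +2.2 kcal/mol; this step lies inside that range. The class's rule gives a further step's reaction energy with zero-point energy as its electronic reaction energy plus 1.7 kcal/mol, give or take 0.6 kcal/mol, that range's farthest reach from its median; what the margin covers is the correction's spread, not the error of a reaction energy. For this step the count of molecules alone leads to -19.1 kcal/mol, the calculation to -18.5 kcal/mol: a gap of 0.6 kcal/mol, inside the count's margin of 1.4 kcal/mol. By the class's rule the estimate is -20.3 kcal/mol plus 1.7 kcal/mol, or -18.6 kcal/mol: a gap of 0.1 kcal/mol to the computed -18.5 kcal/mol, inside that rule's margin of 0.6 kcal/mol; the nearer estimate is the class's.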